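Start with the drawing, `CO[C:5](=O)[C@:4]1(C)[CH:8]=[CH:7][CH:1]=[C:2]1COC(C)=O>>CO[C:5](=O)[C@H:8]1[C:4](C)=[C:2](COC(C)=O)[CH:1]=[CH:7]1`, and read off what sits around the reacting atoms. On the left, C4 is the one saturated carbon of a five-membered ring. It bears a methyl group and a methyl ester, attached through the ester's carbonyl carbon, C5. On one side of C4 stands C2, which carries a methylene group with an acetate on it. On the other side stands C8, which carries a single hydrogen. The remaining ring atoms are C7 and C1, each with a hydrogen, and the drawing puts the two double bonds at C8-C7 and C1-C2.

The step drawn here, read from left to right, is a [1,5]-sigmatropic shift of an acyl group around a cyclopentadiene ring.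

So what happens to the bonds? The C5-C4 bond breaks and the new C5-C8 bond forms, which takes the ester from C4 to its ring neighbour. Can the double bonds stay where they are? They cannot, and you can see it in the drawn product: C8-C7 drops to a single bond, C1-C2 drops to a single bond, C4-C2 rises to a double bond, and C7-C1 rises to a double bond. What keeps its place? The methyl group stays on C4, the methylene group with its acetate stays on C2, and the methoxy group stays on C5.

Now look at the product, `CO[C:5](=O)[C@@H:8]1[CH:7]=[CH:1][C:2](COC(C)=O)=[C:4]1C`. Its saturated ring carbon is C8, which holds the ester and a hydrogen and is the stereocentre of the product, as C4 is of the reactant. C4 now has three neighbours: its methyl group, C8 and C2.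

On geometries from B3LYP-D3(BJ)/def2-SVP throughout: electronic energies in the gas phase, with barriers from the reactant at its lowest located minimum. From B3LYP-D3(BJ)/def2-SVP to B3LYP-D3(BJ)/def2-TZVP this step's barrier goes from 27.4 kcal/mol to 28.1 kcal/mol: by +0.7 kcal/mol. Over 136 steps of the class, computed alike, that change has a median of +0.3 kcal/mol; its middle eight tenths run from -0.4 kcal/mol to +0.8 kcal/mol: this step lies inside that span. A small median move, +0.3 kcal/mol: what counts on a next step of this class computed alike is the allowance, 0.7 kcal/mol around the barrier at B3LYP-D3(BJ)/def2-SVP with the median added: it held in eight of ten or more of these steps. This step's own sum, 27.7 kcal/mol, misses its barrier at B3LYP-D3(BJ)/def2-TZVP by 0.4 kcal/mol: within the allowance; taken as it is, the barrier at B3LYP-D3(BJ)/def2-SVP misses that at B3LYP-D3(BJ)/def2-TZVP by 0.7 kcal/mol; this step is one of the 136 steps counted.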